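Look at the groups around the reacting atoms in `C[C:9](N)([OH:2])/[CH:3]=[CH:1]\N>>C[C:9]1(N)[CH:1](N)[CH:3]1[OH:2]`: C9 carries a methyl group, an amino group and the hydroxyl group with its oxygen O2, and C1, at the other end of the double bond, carries a second amino group. In this step, as in every member of its class, a carbon-carbon bond forms, a carbon-oxygen bond forms, a carbon-oxygen bond breaks and a carbon-carbon double bond becomes a single bond; the members are steps that start from one molecule, all from a public data set and recomputed here. In the steps of one class the same bonds change and the same ones share an atom; the members have at most 10 non-hydrogen atoms. What do you have in front of you? The reactant is one open-chain molecule in which the saturated carbon C9, with its four single bonds, is joined to C3, and C3 is doubly bonded to C1. C3 and C1 each bear one hydrogen. Now, what happens to the oxygen? C9-O2 breaks, and C3-O2 forms, so the hydroxyl group passes from one carbon to its neighbour. And what does C9 receive in its place? C9-C1 forms, while C3-C1 drops to a single bond. At the saddle point the reacting atoms C9, O2, C3 and C1 form a ring of four atoms. What is new in the product? It has a three-membered carbon ring of C9, C3 and C1, and C3 now bears the hydroxyl group, while C9 bears no oxygen. Gas phase, electronic energies, barriers from the minimum at the reactant end of the path; the geometries come from B3LYP-D3(BJ)/def2-SVP. 68.6 kcal/mol at M06-2X/def2-TZVP, 66.5 kcal/mol at ωB97M-V/def2-TZVP: this step's barrier moves by -2.1 kcal/mol between the two. Eight of ten of the 125 steps of its class computed alike show a move between -3.8 kcal/mol and -1.8 kcal/mol, with a median of -2.7 kcal/mol: this step lies inside that span. For a next step computed alike expect the barrier at ωB97M-V/def2-TZVP within 1.1 kcal/mol of its barrier at M06-2X/def2-TZVP plus the class's median: eight of ten or more of the counted steps lay inside. With nothing added this step's barrier at M06-2X/def2-TZVP lies 2.1 kcal/mol from the one at ωB97M-V/def2-TZVP; the class's median brings it to 65.9 kcal/mol, which is 0.6 kcal/mol off: within the allowance. The 125 steps counted include this step.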